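`C[C:8](C)=[N+:3](c1ccc(Cl)cc1)[BH3-:4]`

I look at what is drawn. C8 carries two methyl groups and a double bond to N3. N3 bears the formal positive charge and a chlorophenyl ring. B4 is bonded to N3, bears the formal negative charge and holds three hydrogens, one of them H4. I write the step down: `C[C:8](C)=[N+:3](c1ccc(Cl)cc1)[BH3-:4]>>C[CH:8](C)[N:3](c1ccc(Cl)cc1)[BH2:4]`. The H4-C8 bond forms. The B4-H4 bond breaks. C8-N3 drops to a single bond. The step drawn here, read from left to right, is a hydride shift from boron to carbon in the Lewis adduct of a borane and an imine. The step starts from the Lewis adduct of the borane and the imine, and the B-N bond stays; this calculation treats that adduct alone, in the gas phase.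

How far down does this go, and how high is the climb? I begin with what a forecaster made of these structures. From the structures one would expect a downhill step. The forecaster reasoned that a boron-hydrogen bond would be traded for a carbon-hydrogen bond of similar strength. It reasoned that a weak carbon-nitrogen pi bond would give way to a strong boron-nitrogen pi interaction, but that ranking is mistaken, as the carbon-nitrogen pi bond is the stronger of the two. The forecaster expected the charge separation of the reactant to vanish in the product. It argued that the aryl group would compete with boron for the nitrogen lone pair and that this would temper the gain. For the climb, the forecaster thought that a negatively charged boron would release hydride readily. The two methyl groups on C8 should raise the barrier. The electron-poor ring on N3 should lower it slightly.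

Now I fix my terms. Barriers are counted from the reactant at its lowest located minimum; unless something else is named they are given in electronic energy, in the gas phase, at ωB97M-V/def2-TZVP//B3LYP-D3(BJ)/def2-SVP. I start with the bare saddle point, and the calculation places it at a barrier of 25.4 kcal/mol in electronic energy above the reactant at its lowest located minimum at ωB97M-V/def2-TZVP//B3LYP-D3(BJ)/def2-SVP in the gas phase. The blind forecast of 22.0 kcal/mol for the barrier in electronic energy above the reactant at its lowest located minimum at ωB97M-V/def2-TZVP//B3LYP-D3(BJ)/def2-SVP in the gas phase was 3.4 kcal/mol too low.

I go on to the next kind of energy. Zero-point energy comes in, and I read a barrier of 24.7 kcal/mol in electronic energy with zero-point energy above the reactant at its lowest located minimum at ωB97M-V/def2-TZVP//B3LYP-D3(BJ)/def2-SVP in the gas phase. Enthalpy is next, with a barrier of 24.2 kcal/mol in enthalpy above the reactant at its lowest located minimum at ωB97M-V/def2-TZVP//B3LYP-D3(BJ)/def2-SVP in the gas phase.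

The free energy of activation is the gap in free energy between the transition state and the reactant, and it is the quantity that enters a rate expression. The harmonic treatment gives a barrier of 26.2 kcal/mol in free energy (harmonic, 1 atm) above the reactant at its lowest located minimum at ωB97M-V/def2-TZVP//B3LYP-D3(BJ)/def2-SVP in the gas phase. Changing the standard state gives a barrier of 26.2 kcal/mol in free energy (harmonic, 1 M) above the reactant at its lowest located minimum at ωB97M-V/def2-TZVP//B3LYP-D3(BJ)/def2-SVP in the gas phase. The low modes get their own treatment, and I read a barrier of 25.6 kcal/mol in free energy (low modes after Grimme, 1 atm) above the reactant at its lowest located minimum at ωB97M-V/def2-TZVP//B3LYP-D3(BJ)/def2-SVP in the gas phase. With the standard state changed again, I have a barrier of 25.6 kcal/mol in free energy (low modes after Grimme, 1 M) above the reactant at its lowest located minimum at ωB97M-V/def2-TZVP//B3LYP-D3(BJ)/def2-SVP in the gas phase.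

That settles the climb. I turn to where the step leads. The step closes with a -24.6 kcal/mol reaction energy in electronic energy between the minima at the two ends of the path at ωB97M-V/def2-TZVP//B3LYP-D3(BJ)/def2-SVP in the gas phase. It also carries a -24.3 kcal/mol reaction energy in electronic energy between the minima at the two ends of the path at B3LYP-D3(BJ)/def2-SVP in the gas phase. The calculation also reports a -24.6 kcal/mol reaction energy in electronic energy between the separate, relaxed molecules of the two sides at ωB97M-V/def2-TZVP//B3LYP-D3(BJ)/def2-SVP in the gas phase. The blind forecast of -30.0 kcal/mol for the reaction energy in electronic energy between the separate, relaxed molecules of the two sides at ωB97M-V/def2-TZVP//B3LYP-D3(BJ)/def2-SVP in the gas phase was 5.4 kcal/mol too low.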